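`CC(O)([CH:2]=[O:8])[CH:7](N)[OH:5]`

You have four bonds to keep in view, C2-H7, O8-H5, C7-H7 and O5-H5, and here they are in the reaction as drawn: `CC(O)([CH:2]=[O:8])[CH:7](N)[OH:5]>>CC(O)([CH2:2][OH:8])[C:7](N)=[O:5]`. The bonds that change in this step: a carbon-hydrogen bond forms, a hydrogen-oxygen bond forms, a carbon-hydrogen bond breaks, a hydrogen-oxygen bond breaks, a carbon-oxygen single bond becomes a double bond and a carbon-oxygen double bond becomes a single bond; the members of its class, steps that start from one molecule, drawn from two public data sets and recomputed here, share this pattern. The sorting looks at the changing bonds and at which of them share an atom, at nothing beyond in the molecule; the members hold up to 10 non-hydrogen atoms.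

What do you have at the start? One central carbon carries a methyl group, a hydroxyl group and two further carbons, C2 and C7. C2 is an aldehyde carbon, double-bonded to O8 and carrying one hydrogen of its own. C7 carries an amino group, the hydrogen H7 and the oxygen O5, and O5 carries H5. Where do the two named hydrogens go? H7 passes from C7 to C2: C7-H7 breaks and C2-H7 forms. H5 passes from O5 to O8: O5-H5 breaks and O8-H5 forms. And the two carbon-oxygen bonds? C2-O8 drops to a single bond, and C7-O5 rises to a double bond. At the saddle point, C2, H7, C7, O5, H5 and O8 form a ring of six atoms. What is new in the product, `CC(O)([CH2:2][OH:8])[C:7](N)=[O:5]`? C2 now bears two hydrogens and a hydroxyl group, and C7 has become an amide carbon with no hydrogen on it.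

Gas phase, electronic energies, barriers from the minimum at the reactant end of the path; the geometries come from B3LYP-D3(BJ)/def2-SVP. At M06-2X/def2-TZVP this step's barrier is 44.8 kcal/mol, at ωB97M-V/def2-TZVP 44.2 kcal/mol: a move by -0.6 kcal/mol. For that change the class's median is -0.9 kcal/mol over 80 steps computed alike; eight of ten lie between -1.5 kcal/mol and -0.3 kcal/mol; this step lies inside that span. For a next step of this class computed alike: add the class's median to the barrier at M06-2X/def2-TZVP and allow for 0.6 kcal/mol: in eight of ten or more of these steps the sum lay that near the barrier at ωB97M-V/def2-TZVP. If nothing is added, this step's barrier at M06-2X/def2-TZVP is 0.6 kcal/mol off the one at ωB97M-V/def2-TZVP; with the median added the sum reads 43.9 kcal/mol and misses by 0.3 kcal/mol: within the allowance. The 80 steps counted include this step.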